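`C=CC[N:4]=[N+:3]=[N-:5].C/[CH:6]=[CH:7]\OC(F)(F)F`

N4 carries an allyl group, N3 is the central nitrogen with a formal positive charge, and N5 is the terminal nitrogen with a formal negative charge. On the other partner, C6 bears a methyl group and C7 a trifluoromethoxy group, and these two groups stand cis on the double bond. The step as drawn is `C=CC[N:4]=[N+:3]=[N-:5].C/[CH:6]=[CH:7]\OC(F)(F)F>>C=CC[N:4]1[N:3]=[N:5][C@H:6](C)[C@@H:7]1OC(F)(F)F`. Two bonds form: N4-C7 and N5-C6 are the new bonds. N4-N3 drops to a single bond, and C7-C6 drops to a single bond. The ring of the product holds N4, N3, N5, C6 and C7, five atoms in all. The step drawn here, read from left to right, is a 1,3-dipolar cycloaddition of an azide to an alkene.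

The forecaster reasoned that alkyl azides are sluggish dipoles and that neither partner carries an activating group. The forecaster expected the internal cis alkene to add somewhat to the barrier. It judged that the ether oxygen would polarize the alkene and trim the barrier slightly. For the reaction energy, the forecaster reasoned that two sigma bonds would replace one carbon-carbon pi bond and one nitrogen-nitrogen pi bond. It expected the step to run downhill, with eclipsing between the cis methyl and trifluoromethoxy groups taking back part of that gain.

Unless something else is named, barriers are counted from the separated molecules and given in electronic energy, in the gas phase, at ωB97M-V/def2-TZVP//B3LYP-D3(BJ)/def2-SVP. The calculation finds a barrier of 20.9 kcal/mol above the separated molecules, in electronic energy at ωB97M-V/def2-TZVP//B3LYP-D3(BJ)/def2-SVP in the gas phase. The blind forecast of 21.0 kcal/mol for the barrier in electronic energy above the separated molecules at ωB97M-V/def2-TZVP//B3LYP-D3(BJ)/def2-SVP in the gas phase came out 0.1 kcal/mol too high, which counts as a hit.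

That figure is one kind of energy among several, all belonging to one saddle point. Zero-point energy comes in next, and the step then has a barrier of 21.9 kcal/mol above the separated molecules, in electronic energy with zero-point energy at ωB97M-V/def2-TZVP//B3LYP-D3(BJ)/def2-SVP in the gas phase. Passing to enthalpy brings a barrier of 21.3 kcal/mol above the separated molecules, in enthalpy at ωB97M-V/def2-TZVP//B3LYP-D3(BJ)/def2-SVP in the gas phase. The free energy of activation is the difference in Gibbs energy between the saddle point and the separated reactants in their standard state, the quantity that enters the rate. The harmonic treatment yields a barrier of 35.8 kcal/mol above the separated molecules, in free energy (harmonic, 1 atm) at ωB97M-V/def2-TZVP//B3LYP-D3(BJ)/def2-SVP in the gas phase. The low modes after Grimme yield a barrier of 36.2 kcal/mol above the separated molecules, in free energy (low modes after Grimme, 1 atm) at ωB97M-V/def2-TZVP//B3LYP-D3(BJ)/def2-SVP in the gas phase. A change of standard state brings a barrier of 33.9 kcal/mol above the separated molecules, in free energy (harmonic, 1 M) at ωB97M-V/def2-TZVP//B3LYP-D3(BJ)/def2-SVP in the gas phase. The low modes after Grimme at that standard state give a barrier of 34.3 kcal/mol above the separated molecules, in free energy (low modes after Grimme, 1 M) at ωB97M-V/def2-TZVP//B3LYP-D3(BJ)/def2-SVP in the gas phase.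

Turning to the level of theory, on the geometries optimised at B3LYP-D3(BJ)/def2-SVP, the saddle point's and those of the minima on both sides, the barrier in electronic energy above the separated molecules in the gas phase comes to 13.7 kcal/mol at B3LYP-D3(BJ)/def2-SVP, 20.7 kcal/mol at B3LYP/6-31G(d), 23.6 kcal/mol at M06-2X/def2-TZVP, 18.6 kcal/mol at PBE0-D3(BJ)/def2-TZVP and 20.9 kcal/mol at ωB97M-V/def2-TZVP. Seen from the level of the geometries, in electronic energy in the gas phase, the change from B3LYP-D3(BJ)/def2-SVP to B3LYP/6-31G(d)//B3LYP-D3(BJ)/def2-SVP raises the barrier, counted from the separated molecules, by 7.0 kcal/mol. Likewise, in electronic energy in the gas phase, the change from B3LYP-D3(BJ)/def2-SVP to M06-2X/def2-TZVP//B3LYP-D3(BJ)/def2-SVP raises the barrier, counted from the separated molecules, by 9.9 kcal/mol. In the same comparison, in electronic energy in the gas phase, the change from B3LYP-D3(BJ)/def2-SVP to PBE0-D3(BJ)/def2-TZVP//B3LYP-D3(BJ)/def2-SVP raises the barrier, counted from the separated molecules, by 4.9 kcal/mol.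

The step leads to the triazoline ring. The path has a reaction energy that comes to -32.0 kcal/mol between the minima at the two ends of the path, in electronic energy at ωB97M-V/def2-TZVP//B3LYP-D3(BJ)/def2-SVP in the gas phase. It also shows a reaction energy that comes to -26.6 kcal/mol between the minima at the two ends of the path, in electronic energy at B3LYP-D3(BJ)/def2-SVP in the gas phase. The two sides show a reaction energy that comes to -35.6 kcal/mol between the separate, relaxed molecules of the two sides, in electronic energy at ωB97M-V/def2-TZVP//B3LYP-D3(BJ)/def2-SVP in the gas phase. The blind forecast of -26.0 kcal/mol for the reaction energy in electronic energy between the separate, relaxed molecules of the two sides at ωB97M-V/def2-TZVP//B3LYP-D3(BJ)/def2-SVP in the gas phase came out 9.6 kcal/mol too high.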